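`[CH:4]#[N+:9][CH2-:6].COC(=O)c1ccc([C:3]#[CH:8])cc1>>COC(=O)c1ccc([C:3]2=[CH:8][CH2:6][N:9]=[CH:4]2)cc1`

`[CH:4]#[N+:9][CH2-:6].Fc1c(F)c(F)c([C:3]#[CH:8])c(F)c1F>>Fc1c(F)c(F)c([C:3]2=[CH:8][CH2:6][N:9]=[CH:4]2)c(F)c1F`

One class holds both reactions shown: taken from left to right as drawn, either one is a 1,3-dipolar cycloaddition of a nitrile ylide to an alkyne.

The 4-(methoxycarbonyl)phenyl member and the pentafluorophenyl member both start from the same partner, the nitrile ylide `[CH:4]#[N+:9][CH2-:6]`. It is a chain of three atoms: C4 carries one hydrogen and a triple bond to N9, N9 bears the formal plus charge, and C6 is a methylene end with the formal minus charge. The other partner in each case is a terminal alkyne with the triple bond C3-C8; C8 carries a hydrogen and C3 carries an aryl ring. The right-hand side of each reaction is one molecule with no formal charges, a five-membered ring made of C3, C8, C6, N9 and C4. For both members, the right-hand side has two new bonds, C4-C3 and C6-C8. No connection between two atoms is gone: C3-C8 is a triple bond on the left and a double bond on the right, and the carbon-nitrogen triple bond at C4 is drawn as a double bond in the ring.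

The one thing changed from one member to the other is the aryl ring. In the 4-(methoxycarbonyl)phenyl member it carries a methyl ester group on the ring carbon opposite the one bound to C3. In the pentafluorophenyl member it carries fluorine on all five other ring carbons. On both sides of each reaction, this ring sits directly on C3, an atom whose bonds change. The ester group and the fluorines stand further off, on the ring.

In the solvent model no structure is relaxed again: reactants and products stand as optimised in the gas phase; two reaction energies within 1.0 kcal/mol of each other are too close to call; otherwise the more negative one is named as the lower; the reaction energies compared are electronic ones, from the single level B3LYP-D3(BJ)/def2-SVP; one definition serves both members: right-hand side less left-hand side, taken between the separate, relaxed molecules of the two sides.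

In the gas phase, -92.1 kcal/mol is computed as the reaction energy of the 4-(methoxycarbonyl)phenyl member, -93.8 kcal/mol as that of the pentafluorophenyl member; the difference comes to 1.7 kcal/mol, and the lower value belongs to the pentafluorophenyl member.

The 4-(methoxycarbonyl)phenyl member's reaction energy in a conductor-like polarizable continuum model of toluene amounts to -91.8 kcal/mol, the pentafluorophenyl member's to -93.1 kcal/mol: the pentafluorophenyl member is lower in reaction energy by 1.3 kcal/mol.

The difference, the pentafluorophenyl member's reaction energy less the 4-(methoxycarbonyl)phenyl member's, is what a formal exchange would cost or give: the pentafluorophenyl member's reaction forwards together with the 4-(methoxycarbonyl)phenyl member's backwards.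

Between the gas phase and the conductor-like model of toluene the shifts in reaction energy are +0.3 kcal/mol for the 4-(methoxycarbonyl)phenyl member, +0.7 kcal/mol for the pentafluorophenyl member: the difference goes from -1.7 kcal/mol to -1.3 kcal/mol, a change of 0.4 kcal/mol.

From 187 reactions of this class 175 pairs were formed and counted: by size, reaction energies shift by 0.6 kcal/mol in the median and differences change by 0.2 kcal/mol; eight in ten differences change by no more than 0.3 kcal/mol; a lower member can be named in the gas phase in 99 pairs: in the conductor-like model of toluene the same member is lower in 93, the other in none, and the call is too close in 6; this pair is part of that count.

If a further pair from the class is to be judged, the difference in the gas phase serves as the estimate in the conductor-like model of toluene, to within 0.3 kcal/mol eight times out of ten; in 93 of the 99 ranked pairs the lower member stays the same; the 0.2 kcal/mol of a difference compares with 0.6 kcal/mol for a reaction energy on its own: at least double; the 0.3 kcal/mol reflects how the differences scatter, not how accurate the continuum model is.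

The rule, applied to this pair, misses by 0.4 kcal/mol, outside the 0.3 kcal/mol allowed; the pentafluorophenyl member stays the lower member, in the gas phase and in the conductor-like model of toluene.

How often such an estimate holds was counted on some computed cases of the class; for further cases it may hold less often.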